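`O=[C:5]=[C:2](F)F.CC[C:4]#[C:7]c1ccco1`

Bonds to make: C2-C4 and C5-C7, in `O=[C:5]=[C:2](F)F.CC[C:4]#[C:7]c1ccco1>>CC[C:4]1=[C:7](c2ccco2)[C:5](=O)[C:2]1(F)F`. Bonds that change without breaking: C2-C5 drops to a single bond, and C7-C4, a triple bond on the left, stands as a double bond on the right. Nothing is drawn as breaking outright. As drawn, from left to right, this step is a [2+2] cycloaddition of a ketene with an alkyne to a cyclobutenone. Partner A is `O=[C:5]=[C:2](F)F`, which bears C2 and C5, and partner B is `CC[C:4]#[C:7]c1ccco1`, which bears C4 and C7.

Now what sits on the reacting atoms. C2 carries two fluorines. C5 is the middle carbon of the cumulated chain, with its oxygen on the far side, and it keeps that oxygen as a ring carbonyl. C4 carries an ethyl group, and C7 carries the furan ring, through the ring carbon next to the ring oxygen. No bond of the furan ring is drawn as changing. The pairing is fixed by the drawing: the fluorinated carbon meets the ethyl-bearing carbon, and the carbonyl carbon meets the furan-bearing carbon. The drawn product holds a four-membered ring.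

Open questions for later me. Is there an intermediate between the partners and the ring? Which of the two new bonds has come further at the saddle point? Which partner gives electrons? What does it cost to bend each partner into shape? How high is the climb, and where does the step end?

Shape of the path comes next. The path runs in two stages through a single transition state, with no minimum between them. The optimised structure has C2-C4 at 2.76 Å and C5-C7 at 1.96 Å at the transition state. Back on the product side, the ring shows a C5-C7 distance of 1.50 Å at the product end of the path and a C2-C4 distance of 1.52 Å.

How far has each bond come? Bond orders are Wiberg bond orders in the IAO basis and charges are IAO charges, at B3LYP-D3(BJ)/def2-SVP. The saddle point carries a C5-C7 bond order of 0.35 at the transition state and a C2-C4 bond order of 0.08. C5-C7 stands at 34% of its change in bond order, and C2-C4 stands at 8% of its change in bond order. Along the path C2-C4 lags behind C5-C7. For the old multiple bonds, the same structure has a C2-C5 bond order of 1.49 at the transition state and a C7-C4 bond order of 2.30. On average the two forming bonds stand at 21% of their change in bond order; this is an early transition state.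

Which way do the electrons go? Frontier orbitals come in here: the gap from the HOMO of partner B to the LUMO of partner A at B3LYP-D3(BJ)/def2-SVP, 3.1 eV, is smaller than the gap from the HOMO of partner A to the LUMO of partner B at B3LYP-D3(BJ)/def2-SVP, 6.0 eV. Atom by atom, the carbonyl carbon shows a charge of 0.33 e on C5 at the reactant end of the path, then a charge of 0.26 e on C5 at the transition state. The ethyl-bearing carbon shows a charge of -0.02 e on C4 at the reactant end of the path, then a charge of 0.07 e on C4 at the transition state.

Next, the cost of bending. Energies are given in electronic energy at ωB97M-V/def2-TZVP//B3LYP-D3(BJ)/def2-SVP in the gas phase and a barrier is counted from the complex of the two partners, unless something else is named. The electronic distortion energy of partner A at B3LYP-D3(BJ)/def2-SVP in the gas phase, 14.9 kcal/mol, is larger than that of partner B, 3.4 kcal/mol. Against that cost stands an electronic interaction energy of -17.4 kcal/mol between the two distorted partners at the transition state at B3LYP-D3(BJ)/def2-SVP in the gas phase.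

And the climb itself? The calculation gives an 8.7 kcal/mol barrier at ωB97M-V/def2-TZVP//B3LYP-D3(BJ)/def2-SVP in the gas phase, in electronic energy, above the complex of the two partners. The step ends in the ring with a reaction energy of -73.9 kcal/mol at ωB97M-V/def2-TZVP//B3LYP-D3(BJ)/def2-SVP in the gas phase, in electronic energy, between the minima at the two ends of the path.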